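Here is the step, and your job is to find the bonds to make and break between the labelled atoms: `CO[C-:8]([CH:3]=[CH2:7])[N+:2](C)=[CH2:1]>>CO[C:8]1=[CH:3][CH2:7][CH2:1][N:2]1C`. The step drawn here, read from left to right, is a 1,5-electrocyclisation of a C-vinyl azomethine ylide. Which bond is new on the product side? C1-C7 forms, joining two methylene ends. Which bond is gone? None of the drawn connections is lost outright. What do you have on the left? An open chain: C8 bears the formal negative charge, a methoxy group and the vinyl group made of C3 and C7, while N2 bears the formal positive charge, a methyl group and a double bond to C1. And on the right? The product is a neutral five-membered ring with one nitrogen in it. How do the double bonds change? N2-C1 drops to a single bond, C3-C7 drops to a single bond, and C8-C3 rises to a double bond. Only the level of the energy changes: the geometries are those of B3LYP-D3(BJ)/def2-SVP; the energies are electronic, in the gas phase; reaction energies are differences between the reactant and the product, each at its lowest located minimum. From M06-2X/def2-TZVP to ωB97M-V/def2-TZVP this step's reaction energy goes from -46.1 kcal/mol to -50.7 kcal/mol, a shift of -4.6 kcal/mol. Among the 124 steps counted for this class, shifts run from -4.4 kcal/mol to -2.1 kcal/mol in eight cases of ten, with a median of -3.5 kcal/mol; among those counted, this step lies under that span. As to a further step of the class, the class's rule gives its reaction energy at ωB97M-V/def2-TZVP as the one at M06-2X/def2-TZVP less 3.5 kcal/mol, allowing 1.4 kcal/mol (how far the span above reaches from its median); the margin tells how well the one level can stand in for the other in this class, not how accurate either is. This step by the rule: -46.1 kcal/mol less 3.5 kcal/mol comes to -49.6 kcal/mol; at ωB97M-V/def2-TZVP the calculation gives -50.7 kcal/mol, 1.1 kcal/mol away, inside the margin; a step beyond the span's end nearer the median can still lie inside the margin, which is the span's longer side.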